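How high is the barrier of `c1cc(c(cc1)CCc1cc(OC)[c:4]([O-:1])c(OC)c1)F.C[CH2:2][Br:6]>>c1cccc(F)c1CCc1cc([c:4]([O:1][CH2:2]C)c(OC)c1)OC.[Br-:6]`, and how long are O1-C2 and C2-Br6 at its transition state?

At first sight the forecaster thought that O1 should attack C2 from the side opposite Br6 and that bromide should leave in the same step. What happens here is a displacement of halide from an alkyl halide by an aryloxide. As drawn, O1-C2 forms and C2-Br6 breaks.

The forecaster reasoned that the charge on O1 would be spread into the ring through C4, and that this oxygen would be a much weaker nucleophile than a simple alkoxide. The forecaster thought that the two flanking methoxy groups would soften its basicity further. It reasoned that contacts of the ethyl hydrogens with the ring and the methoxy groups should bind the two partners fairly well, and that this binding should be partly lost at the saddle point. The forecaster expected almost no effect from the distant fluorophenylethyl group. The methyl group on C2 was expected to raise the barrier over that of a methyl halide. The forecaster judged the height of the barrier from these points, for a delocalised aryloxide meeting a primary bromide.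

For the two lengths, the forecaster pictured a fairly balanced transition state, perhaps slightly late because the nucleophile was weak. It expected C2-Br6 to be stretched at that point, and it expected O1-C2 to be longer than a normal ether bond.

Now the calculation. Behind the energies and geometries stands OrbMol v2, which is a neural network potential. The zero is the partners' complex, in gas-phase electronic energy, unless said otherwise.

For this step the computation returns a barrier of 12.4 kcal/mol, and the blind guess of 18.0 kcal/mol for the barrier proved 5.6 kcal/mol too high. One starting conformer stands behind the barrier.

Next comes the structure of the saddle point. GFN2-xTB supplied charges and Wiberg bond orders. The computed structure has O1-C2 with a bond order of 0.31 at the saddle point, C2-Br6 with a bond order of 0.50 and C4-O1 with a bond order of 1.33. Between the two partners, the substrate has given up charge at the transition state, and the bromoethane has taken up charge at the transition state.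

The bond to bromine shows a C2-Br6 distance of 1.98 Å at the path's reactant end and C2-Br6 measuring 2.44 Å at the transition state, and the guess of 2.36 Å for C2-Br6 came out 0.08 Å too short.

On the oxygen side, the computed geometry has O1-C2 measuring 1.45 Å at the product end of the path and O1-C2 measuring 2.08 Å at the saddle point. The guess of 2.02 Å for O1-C2 came out 0.06 Å too short. The potential was trained to match ωB97M-V with def2-TZVPD.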